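Bonds to make and break, from `C[CH2:9][C@H:7](C=O)[O:4][C:1](C)=[O:3]>>C/[CH:9]=[CH:7]/C=O.C[C:1](=[O:4])[OH:3]`: H9-O3 forms, H9-C9 breaks, C7-O4 breaks. The step drawn here, read from left to right, is an ester pyrolysis (syn elimination of an acid from a carboxylic or carbonic ester). The left side is one molecule, `C[CH2:9][C@H:7](C=O)[O:4][C:1](C)=[O:3]`: a four-carbon aldehyde whose C7, next to the formyl group, carries the acetate oxygen O4. C7 is a stereocentre, bearing the formyl group, O4, C9 and one hydrogen. C9 is a methylene carbon with a methyl group on it, and H9 is one of its two hydrogens. C1 is the acetyl carbon: it holds a methyl group, O4, and O3 as its carbonyl oxygen. The right side is two molecules. One is the enal `C/[CH:9]=[CH:7]/C=O`: C9-C7 rises to a double bond, with the methyl group on C9 and the formyl group on C7 trans across it. The other is acetic acid, `C[C:1](=[O:4])[OH:3]`, with O3 as its hydroxyl oxygen: C1-O3 drops to a single bond and O4-C1 rises to a double bond. At the transition state the reacting atoms form a ring of six atoms. The comparison is of electronic energies in the gas phase; the two levels differ in how the energy is computed, not in the structures: the geometries are those of B3LYP-D3(BJ)/def2-SVP; reaction energies are differences between the separate, relaxed molecules of the two sides. The reaction energy of this step is 9.0 kcal/mol at B3LYP/def2-SVP, 13.7 kcal/mol at B3LYP-D3(BJ)/def2-SVP: a shift of +4.7 kcal/mol. Over 220 counted steps of this class, the shift has a median of +4.8 kcal/mol, eight of ten from +3.9 kcal/mol to +6.5 kcal/mol; among those counted, this step lies inside that span. Given a further step of the class, add 4.8 kcal/mol to the value at B3LYP/def2-SVP, and the result estimates that step's reaction energy at B3LYP-D3(BJ)/def2-SVP, with a margin of 1.7 kcal/mol (how far that span reaches from its median); the margin tells how well the one level can stand in for the other in this class, not how accurate either is. For this step the rule yields 9.0 kcal/mol plus 4.8 kcal/mol, that is 13.8 kcal/mol; the value computed at B3LYP-D3(BJ)/def2-SVP is 13.7 kcal/mol; the difference, 0.1 kcal/mol, is inside the margin.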